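Question: which bonds are made and which are broken when the labelled bicycle comes apart in `CN(C)C(=O)[C@@]1(C)C[C@H:4]2[CH:1]=[N:6][C@@H:5]1[N:9]=[N:2]2>>CN(C)C(=O)[C@@]1(C)C[CH:4]=[CH:1][N:6]=[CH:5]1.[N:2]#[N:9]`?

The step drawn here, read from left to right, is a retro-Diels-Alder loss of dinitrogen from the bicyclic adduct of an azine and an alkene.

The bonds to break are C4-N2 and N9-C5, and no new link between two atoms is made: each bond on the product side joins atoms that are already bonded in the reactant. In the reactant, three two-atom bridges link C4 and C5: N2 with N9, C1 with N6, and a methylene with a carbon that bears a methyl group and the dimethylamide group. N2-N9 and N6-C1 are drawn as double bonds. C4 and C5 each carry one hydrogen. The methylene is bonded to C4, and the carbon with the methyl and dimethylamide groups is bonded to C5. The organic product is a single six-membered ring of five carbons and one nitrogen. In this ring C4-C1 rises to a double bond, N6-C1 drops to a single bond, and C5-N6 rises to a double bond. The other product is dinitrogen, made up of N2 and N9, with N2-N9 drawn as a triple bond.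

One set of geometries, optimised at B3LYP-D3(BJ)/def2-SVP, serves both levels; electronic energies in the gas phase are used throughout; reaction energies are differences between the separate, relaxed molecules of the two sides.

This step's reaction energy reads -37.0 kcal/mol at B3LYP/def2-SVP and -31.7 kcal/mol at B3LYP-D3(BJ)/def2-SVP; that is a shift of +5.3 kcal/mol.

Within the class, over 538 counted steps, the shift has its median at +5.4 kcal/mol; +4.8 kcal/mol to +5.9 kcal/mol holds eight of ten; among those counted, this step lies inside that span.

Given a further step of the class, add 5.4 kcal/mol to the value at B3LYP/def2-SVP, and the result estimates its reaction energy at B3LYP-D3(BJ)/def2-SVP, allowing 0.6 kcal/mol, that span's farthest reach from its median; it is the shift's spread that the margin measures: how near either level comes to the true value is another matter.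

For this step the rule yields -37.0 kcal/mol plus 5.4 kcal/mol, that is -31.6 kcal/mol; the value computed at B3LYP-D3(BJ)/def2-SVP is -31.7 kcal/mol; 0.1 kcal/mol apart, inside the margin.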